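Student: How high is the barrier of this step, and which of all the possible numbers should I quote?

Tutor: Start with the drawing. In `C[C:9](Br)=[CH2:6].CC(C)[C:5](=[O:10])[O:1][OH:4]>>C[C@:9]1(Br)[CH2:6][O:4]1.CC(C)[C:5]([OH:10])=[O:1]`, C9 carries a methyl group and a bromine, while C6 is a methylene end. In the other molecule, O4 holds H4 and is joined to O1. O1 is bound to C5, which also carries O10 and an isopropyl group.

Three bonds form: C6-O4, C9-O4 and H4-O10. Two break: O4-H4 and O4-O1. C6-C9 drops to a single bond, O1-C5 rises to a double bond and C5-O10 drops to a single bond. One product, `C[C@]1(Br)CO1`, holds a three-membered ring.

As drawn, from left to right, this step is an epoxidation of an alkene by a peracid (the Prilezhaev reaction).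

Before any calculation, a forecaster looked at these structures. The forecaster reasoned that the oxygen transfer would depend on how electron-rich the double bond was. It expected the methyl group to help and the bromine on the same carbon to withdraw. The forecaster concluded that this double bond would be poorer than that of a simple alkene. It expected a barrier above that of an ordinary alkyl-substituted alkene.

The forecaster reasoned that a weak oxygen-oxygen bond and a carbon-carbon pi bond would be exchanged for two new carbon-oxygen sigma bonds. It expected the change from peracid to the more stable carboxylic acid to add to the gain. It expected the new ring and the halogen-bearing carbon to trim that gain somewhat. The forecaster concluded that the step would remain clearly downhill.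

Now for the calculation. Unless something else is named, barriers are counted from the separated molecules and given in electronic energy, in the gas phase, at ωB97M-V/def2-TZVP//B3LYP-D3(BJ)/def2-SVP. The calculation gives a barrier of 27.5 kcal/mol in electronic energy above the separated molecules at ωB97M-V/def2-TZVP//B3LYP-D3(BJ)/def2-SVP in the gas phase. The blind forecast of 27.0 kcal/mol for the barrier in electronic energy above the separated molecules at ωB97M-V/def2-TZVP//B3LYP-D3(BJ)/def2-SVP in the gas phase lies 0.5 kcal/mol under the calculated value and counts as a hit.

That is one number of several, so let us change the kind of energy. The first correction brings a barrier of 27.2 kcal/mol in electronic energy with zero-point energy above the separated molecules at ωB97M-V/def2-TZVP//B3LYP-D3(BJ)/def2-SVP in the gas phase. Next comes a barrier of 27.3 kcal/mol in enthalpy above the separated molecules at ωB97M-V/def2-TZVP//B3LYP-D3(BJ)/def2-SVP in the gas phase.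

The free energy of activation is the difference in Gibbs free energy between the transition state and the starting molecules, at a chosen temperature and standard state.

With harmonic modes the calculation reaches a barrier of 38.2 kcal/mol in free energy (harmonic, 1 atm) above the separated molecules at ωB97M-V/def2-TZVP//B3LYP-D3(BJ)/def2-SVP in the gas phase. Treating the low modes differently brings a barrier of 39.7 kcal/mol in free energy (low modes after Grimme, 1 atm) above the separated molecules at ωB97M-V/def2-TZVP//B3LYP-D3(BJ)/def2-SVP in the gas phase. A change of standard state brings a barrier of 36.3 kcal/mol in free energy (harmonic, 1 M) above the separated molecules at ωB97M-V/def2-TZVP//B3LYP-D3(BJ)/def2-SVP in the gas phase, and with both changes we arrive at a barrier of 37.8 kcal/mol in free energy (low modes after Grimme, 1 M) above the separated molecules at ωB97M-V/def2-TZVP//B3LYP-D3(BJ)/def2-SVP in the gas phase.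

Now keep the geometries and change the level. The barrier in electronic energy above the separated molecules in the gas phase, always with the saddle point and the minima on both sides as optimised at B3LYP-D3(BJ)/def2-SVP, comes to 14.7 kcal/mol at B3LYP-D3(BJ)/def2-SVP, 17.7 kcal/mol at B3LYP/6-31G(d), 18.1 kcal/mol at PBE0-D3(BJ)/def2-SVP, 25.6 kcal/mol at ωB97X-D/def2-SVP and 27.5 kcal/mol at ωB97M-V/def2-TZVP. Starting along that series, set against B3LYP-D3(BJ)/def2-SVP, B3LYP/6-31G(d)//B3LYP-D3(BJ)/def2-SVP raises the barrier, counted from the separated molecules, by 3.0 kcal/mol; both barriers are in electronic energy in the gas phase. Next in the series, set against B3LYP-D3(BJ)/def2-SVP, PBE0-D3(BJ)/def2-SVP//B3LYP-D3(BJ)/def2-SVP raises the barrier, counted from the separated molecules, by 3.4 kcal/mol; both barriers are in electronic energy in the gas phase. Next again, set against B3LYP-D3(BJ)/def2-SVP, ωB97X-D/def2-SVP//B3LYP-D3(BJ)/def2-SVP raises the barrier, counted from the separated molecules, by 10.9 kcal/mol; both barriers are in electronic energy in the gas phase.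

Finally, consider where the step leads. The path closes with a reaction energy of -53.4 kcal/mol in electronic energy between the minima at the two ends of the path at ωB97M-V/def2-TZVP//B3LYP-D3(BJ)/def2-SVP in the gas phase. Its two ends also stand at a reaction energy of -53.9 kcal/mol in electronic energy between the minima at the two ends of the path at B3LYP-D3(BJ)/def2-SVP in the gas phase. The separate molecules give a reaction energy of -49.6 kcal/mol in electronic energy between the separate, relaxed molecules of the two sides at ωB97M-V/def2-TZVP//B3LYP-D3(BJ)/def2-SVP in the gas phase. The blind forecast of -50.0 kcal/mol for the reaction energy in electronic energy between the separate, relaxed molecules of the two sides at ωB97M-V/def2-TZVP//B3LYP-D3(BJ)/def2-SVP in the gas phase lies 0.4 kcal/mol under the calculated value and counts as a hit.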